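Start with the frontier orbitals of the two molecules that meet here, and with who they are: partner A is `CC[C:2]#[N+:1][N-:8]C`, which bears N1, C2 and N8, and partner B is `C[C:7](C)=[N:9]C(F)(F)F`, which bears C7 and N9. Partner A brings the HOMO of partner A at -5.7 eV at B3LYP-D3(BJ)/def2-SVP and the LUMO of partner A at -0.2 eV at B3LYP-D3(BJ)/def2-SVP. Partner B brings the HOMO of partner B at -7.7 eV at B3LYP-D3(BJ)/def2-SVP and the LUMO of partner B at -1.2 eV at B3LYP-D3(BJ)/def2-SVP. Which pairing of filled and empty orbital lies closer? The gap from the HOMO of partner A to the LUMO of partner B at B3LYP-D3(BJ)/def2-SVP, 4.5 eV, is smaller than the gap from the HOMO of partner B to the LUMO of partner A at B3LYP-D3(BJ)/def2-SVP, 7.5 eV.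

The reaction as drawn is `CC[C:2]#[N+:1][N-:8]C.C[C:7](C)=[N:9]C(F)(F)F>>CC[C:2]1=[N:1][N:8](C)[C:7](C)(C)[N:9]1C(F)(F)F`.

As drawn, from left to right, this step is a 1,3-dipolar cycloaddition of a nitrile imine to an imine.

What has to change? Two bonds form, C2-N9 and N8-C7, and a ring of five atoms closes through C2, N1, N8, C7 and N9. N9-C7 drops to a single bond, and C2-N1, drawn triple on the left, is drawn double on the right. C2 carries an ethyl group and N8 a methyl group; C7 carries two methyl groups and N9 the trifluoromethyl group.

How long are the new bonds at the saddle point? The optimised structure has lengths of 2.30 Å for C2-N9 and 2.21 Å for N8-C7 at the transition state. Set these beside a C2-N9 distance of 1.43 Å at the product end of the path and an N8-C7 distance of 1.49 Å.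

How far has each bond come in electronic terms? Here the bond orders are of Wiberg's kind, in the IAO basis and the charges are IAO charges, at B3LYP-D3(BJ)/def2-SVP. C2-N9 has covered 18% of the way to its product bond order at the transition state, and N8-C7 has covered 29% of the way to its product bond order. The drawn multiple bonds appear as C2-N1 with a bond order of 2.19 and N9-C7 with a bond order of 1.52.

Where between the two ends does this point lie? The saddle point is early, and along the path the bonds change in one stage.

Which partner gives up electrons on the way there? Partner A has given up 0.17 e of charge at the transition state, and partner B has taken up 0.17 e of charge at the transition state.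

What does it cost to bend each partner into shape? Energies enter now: the setting, unless another is named: electronic energy, ωB97M-V/def2-TZVP//B3LYP-D3(BJ)/def2-SVP, the gas phase, with a barrier measured from the complex of the two partners. The electronic distortion energy of partner B at B3LYP-D3(BJ)/def2-SVP in the gas phase, 6.6 kcal/mol, is smaller than that of partner A, 13.3 kcal/mol. Against this cost stands an electronic interaction energy of -25.2 kcal/mol between the two distorted partners at the transition state at B3LYP-D3(BJ)/def2-SVP in the gas phase.

How high is the step? The calculation finds a barrier that comes to 7.9 kcal/mol in electronic energy above the complex of the two partners at ωB97M-V/def2-TZVP//B3LYP-D3(BJ)/def2-SVP in the gas phase.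

And where does it end? The path closes with a -54.8 kcal/mol reaction energy in electronic energy between the minima at the two ends of the path at ωB97M-V/def2-TZVP//B3LYP-D3(BJ)/def2-SVP in the gas phase.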